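`[H]/[N:9]=[CH:8]/[C:6](C)(C)[C:4](=O)O`

Question: for the shift of the carboxyl carbon C4 from C6 to N9 in `[H]/[N:9]=[CH:8]/[C:6](C)(C)[C:4](=O)O`, how high is the barrier, how long are the two changing bonds at the saddle point, and where between reactant and product does that saddle point stand?

The forecaster could see the two drawn structures, the list of bonds that change, and the method and medium to be used. It could see no energy, no distance and no bond order from the calculation. The structures themselves say this much. In the reactant C4, the carbon of the acid group, is bonded to C6, which also bears two methyl groups and the imine carbon C8. In the product `C[C:6](C)=[CH:8][NH:9][C:4](=O)O` C4 is bonded to N9. Between the two pictures C4-C6 breaks and N9-C4 forms. N9-C8 drops to a single bond, and C6-C8 rises to a double bond. The four atoms C4, C6, C8 and N9 make up the ring of the transition state.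

The forecaster pictured C4 as partly bonded to both C6 and N9 in that four-membered ring. It reasoned that the lone pair on nitrogen would attack C4 as a nucleophile. The forecaster thought that the two methyl groups would weaken the breaking bond, and that they would stabilise positive charge building on C6. Even so, the forecaster expected a costly step, because in its view a strong bond between two carbons would have to be given up in good part while the new bond to nitrogen was not developed. The small ring was expected to add to the cost. The forecaster reasoned that the nitrogen lone pair of the product would be conjugated with both the alkene and the carbonyl group, so that the step should release energy. From this the forecaster argued for a balanced, central transition state, and it expected both changing bonds to be stretched to much the same degree.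

Now the calculation, geometry before energy. The saddle point shows lengths of 2.04 Å for C4-C6 and 1.53 Å for N9-C4 at the transition state. To read these distances as degrees of bonding a convention is needed: charges are IAO charges and bond orders are Wiberg bond orders in the IAO basis, at B3LYP-D3(BJ)/def2-SVP on the data set's geometries. The calculation gives C4-C6 with a bond order of 0.41 at the transition state and N9-C4 with a bond order of 0.81. The two bonds of the skeleton that only change in order appear as N9-C8 with a bond order of 1.57 and C6-C8 with a bond order of 1.23. On how far each of the two main bonds has come: C4-C6 has made 56% of its change in bond order, and N9-C4 has made 71% of its change in bond order. Set side by side: at the transition state, C4-C6 is less advanced than N9-C4. On the pair as a whole, the two forming and breaking bonds have made 63% of their change in bond order on average at the transition state. For the charges on the three atoms involved, the calculation gives C4 with a charge of 0.52 e, N9 with a charge of -0.23 e and C6 with a charge of -0.10 e. By this measure C6 is slightly negative, so the forecaster's guess of positive charge there does not hold.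

For the energies, energies are given in electronic energy at B3LYP-D3/TZVP in the gas phase, unless something else is named, and a barrier is counted from the reactant as the data set optimised it on its own. The RGD1 data set gives the energies, at B3LYP-D3/TZVP; ours, on the set's geometries, are the bond orders and charges, at B3LYP-D3(BJ)/def2-SVP; the set assigned the saddle point to this reaction with a trained classifier, and it reports no path followed from it at a DFT level. The data set lists this step in the opposite direction: the side told here as the reactant is the one that it lists as the product, and the barrier told here is counted from the data set's own energies of the saddle point and of that side. The calculation gives a barrier of 58.2 kcal/mol in electronic energy at B3LYP-D3/TZVP in the gas phase (above the reactant as the data set optimised it on its own). Between the two sides it gives a reaction energy of -12.4 kcal/mol in electronic energy at B3LYP-D3/TZVP in the gas phase (between the molecules of the two sides, each as the data set optimised it on its own). For the way back it gives a reverse barrier of 70.7 kcal/mol in electronic energy at B3LYP-D3/TZVP in the gas phase (above the product as the data set optimised it on its own).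

The verdicts, item by item. On the breaking bond: the blind forecast of 2.10 Å for C4-C6 at the transition state was 0.06 Å too long, which counts as a hit. On the forming bond: the forecast of 2.00 Å for N9-C4 was 0.47 Å too long. On the position of the saddle point: the blind forecast that the transition state would be central does not hold: this is a late transition state. On the height of the barrier: the blind forecast of 45.0 kcal/mol for the barrier in electronic energy at B3LYP-D3/TZVP in the gas phase (above the reactant as the data set optimised it on its own) was 13.2 kcal/mol too low.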